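Look at the structures and you meet two carbonyl carbons with one methylene between them: `[H]/N=C\[C:4](=O)[CH2:7][C:6](=O)[CH2:5]C>>O=[C:6]=[CH2:7].[H]/N=C\[C:4](=O)[CH2:5]C`. A class means here the same pattern of bonds that form, break or change their order, between the same elements; its members are steps of two public data sets, computed anew. What sits on each reacting atom? C4 is a carbonyl carbon. Beyond its oxygen it carries an imine carbon, which is double-bonded to a nitrogen bearing one hydrogen, and it is bonded to C7. C7 is the methylene between the two carbonyl groups and bears two hydrogens. C6 is the second carbonyl carbon, bonded to C7 and to C5. C5 is a methylene as well, and it carries a methyl group, so C5 and that methyl make up an ethyl group on C6. The reactant is therefore a diketone with an imine group at one end and an ethyl group at the other.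

Which bonds change? C7-C4 breaks and C5-C6 breaks, so two carbon-carbon bonds are lost. C5-C4 forms as the new bond. C7-C6 rises to a double bond. The imine group and the two carbonyl oxygens stay on their carbons as drawn. At the saddle point, C4, C7, C6 and C5 form a ring of four atoms.

What comes out at the far end? One molecule gives two. The ketene `[CH2:7]=[C:6]=O` has C6 bearing its oxygen and a double bond to C7, with the two hydrogens still on C7. The ketone `[H]/N=C\[C:4](=O)[CH2:5]C` has C4 bearing its oxygen, the imine carbon and now the ethyl group through C5.

Counted from the minimum at the reactant end of the path: electronic energies, gas phase, geometries from B3LYP-D3(BJ)/def2-SVP throughout. -1.2 kcal/mol: by so much this step's barrier moves from B3LYP/def2-SVP, 87.5 kcal/mol, to B3LYP-D3(BJ)/def2-SVP, 86.3 kcal/mol. The class's own record, 413 steps computed alike: a median move of -0.5 kcal/mol, eight of ten from -1.3 kcal/mol to +0.1 kcal/mol: this step lies inside that span. A small median move, -0.5 kcal/mol: what counts on a next step of this class computed alike is the allowance, 0.8 kcal/mol around the barrier at B3LYP/def2-SVP with the median added: it held in eight of ten or more of these steps. For this step too the sum came within the allowance: 87.0 kcal/mol, 0.7 kcal/mol from its barrier at B3LYP-D3(BJ)/def2-SVP; with nothing added the two barriers lie 1.2 kcal/mol apart; this step is itself among the 413 steps counted.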